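How far does the barrier of `C[CH:9]=[O:2].C[CH:5](C)[CH:8]=O>>C[C@H:9]([O:2][CH:8]=O)[CH:5](C)C` depend on the kind of calculation, and what can I carry over to a next step of this sort?

C5-C9 forms, C8-O2 forms, C5-C8 breaks and C9-O2 drops to a single bond. The steps of one class all share one pattern of changing bonds between the same elements; in this step a carbon-carbon bond forms, a carbon-oxygen bond forms, a carbon-carbon bond breaks and a carbon-oxygen double bond becomes a single bond; the members are steps that start from two molecules, taken from a public data set and computed anew. For the class it counts which bonds change and which of them share an atom, nothing else in the molecules; no member has more than 10 non-hydrogen atoms.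

Now look at the two molecules, both of them aldehydes. One, `C[CH:9]=[O:2]`, is acetaldehyde: its carbonyl carbon C9 carries a methyl group and a hydrogen and is double-bonded to O2. The other, `C[CH:5](C)[CH:8]=O`, is isobutyraldehyde: C5 carries two methyl groups and a hydrogen and is bonded to the aldehyde carbon C8, which carries a hydrogen and a doubly bonded oxygen. At the saddle point the reacting atoms C5, C9, O2 and C8 form a ring of four atoms. The product, `C[CH:5](C)[C@H:9](C)[O:2][CH:8]=O`, is a formate ester. C9 is now a stereocentre, drawn with a defined configuration, and bears a methyl group, a hydrogen, O2 and the isopropyl group built on C5. O2 is the ester oxygen between C9 and C8, and C8 bears a hydrogen and its carbonyl oxygen.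

Barriers from the separated molecules, in electronic energy, in the gas phase, on geometries optimised at B3LYP-D3(BJ)/def2-SVP. From B3LYP-D3(BJ)/def2-SVP to ωB97M-V/def2-TZVP this step's barrier goes from 66.6 kcal/mol to 70.3 kcal/mol: by +3.7 kcal/mol. That move has a median of +3.8 kcal/mol in its class (73 steps computed alike) and runs from +2.1 kcal/mol to +5.8 kcal/mol in eight of ten: this step lies inside that span. What carries over to a next step computed alike is the barrier at B3LYP-D3(BJ)/def2-SVP plus the class's median, with an allowance of 2.0 kcal/mol, as an estimate of the barrier at ωB97M-V/def2-TZVP: eight of ten or more of the counted steps lay inside. For this step the sum of 66.6 kcal/mol and the median is 70.4 kcal/mol; the barrier at ωB97M-V/def2-TZVP is 70.3 kcal/mol, 0.1 kcal/mol away, within the allowance; without the median the distance is 3.7 kcal/mol. This step belongs to the 73 steps counted.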